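How high is the barrier when a cobalt hydride hands its hydrogen to a bound alkene? Here is the step, from start to end: `[CoH:3]<-1(<-[P:5](c2ccccc2)(C)C)(<-[C-]#[O+])(<-[C-]#[O+])<-[CH2:1]=[CH:4]1[C@@H](C#CC#C[C@@H](O)[C@H](C)O)O>>[Co:3](<-[C-]#[O+])(<-[P:5](c1ccccc1)(C)C)(<-[C-]#[O+])[C@H:4]([C@@H](C#CC#C[C@@H](O)[C@H](C)O)O)[CH3:1]`

At the start, Co3 carries the hydride H3 and holds the alkene C1-C4 side-on. C4 bears a carbon with a hydroxyl group, and from there a diyne chain runs out to a diol. The ligands on Co3 at the start include dimethylphenylphosphine and two carbon monoxide ligands. The step is a hydride shift from cobalt to the end carbon of a bound alkene. In the end form, C4 sits on Co3 as an alkyl carbon, C1 has become a methyl group, and C4 is a new stereocentre. The phosphine and the carbon monoxide ligands stay on Co3, and the diyne chain with its hydroxyl groups is drawn unchanged. The source of both energies and geometries is a neural network potential, OrbMol v2; OrbMol v2 was fitted to ωB97M-V/def2-TZVPD, and a small network trained at that level on like steps corrected both geometries and energies.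

The drawing leaves several questions open. How does the alkene sit against the hydride? The alkene starts turned across the bond from Co3 to H3 and has not fully lined up at the saddle point. Where does the phosphine stand on the metal? On Co3, P5 starts beside H3, and at the end it still stands beside H3. Does the new methyl group keep a hold on cobalt? At the end H3 and C1 are held by Co3 in an agostic contact that is not drawn. Which spin state do the points carry? The complex was taken as a singlet throughout.

Now for the shape along the way. C1-H3 forms while Co3-H3 and Co3-C1 turn into an agostic contact. How far is the hydrogen from C1? C1-H3 is 1.62 Å at the transition state and 1.16 Å after the step. When does it leave the metal? Co3-H3 goes from 1.47 Å through 1.48 Å at the saddle to 1.77 Å. Does C1 let go of Co3 along the way? At the transition state Co3-C1 stands at 2.06 Å; it is 2.03 Å before the step and 2.22 Å after the step. What happens to the alkene bond? C4-C1 passes from 1.40 Å before the step to 1.42 Å at the saddle point and to 1.50 Å after the step. How does C4 settle on the metal? Co3-C4 runs from 2.01 Å at the transition state to 1.95 Å after the step. What angles frame the moving hydrogen? At the saddle point the angle C4-Co3-H3 comes to 82°, and the angle Co3-H3-C1 measures 83° at the saddle point.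

Then come the energies. Gas-phase electronic energy is meant, counted from the starting form. The step passes through a saddle point 13.6 kcal/mol above the start. A single starting conformer lies behind the barrier. Does the end form lie below the start? The end minus the start is -0.1 kcal/mol, too little to call one the lower. Zero-point energy is not part of the electronic energies, while a hydrogen moves in this step. One arrangement of the ligands was computed. No other reactive group of the molecule was tried. Only this one step of the cycle was calculated. The calculation did not choose which carbon ends on cobalt; the drawing set it.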